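Question: how high is the barrier for the fragmentation of `CC(=O)CCC(C)(C)N` into its two products, and what does the class of this reaction say about it beforehand?

How far can the median of a class stand in for one of its members? The answer begins at the drawing of the reaction, `C[C:1](C[CH2:3][C:7](C)(C)[NH2:6])=[O:9]>>C[C:7](C)=[NH:6].C[C:1]1([OH:9])C[CH2:3]1`.

The reactant `C[C:1](C[CH2:3][C:7](C)(C)[NH2:6])=[O:9]` is an open chain. At one end stands the ketone carbon C1 with its oxygen O9. At the other end stands C7, which carries two methyl groups and the amino nitrogen N6 with the hydrogen H6. C3 is the methylene carbon bonded to C7, and one further methylene carbon links C3 to C1.

The products are `C[C:7](C)=[NH:6]` and `C[C:1]1([OH:9])C[CH2:3]1`. To reach them, C7-C3 breaks and the chain is cut into two fragments. C3-C1 forms, so a ring of three carbon atoms closes in the second product. N6-H6 breaks and O9-H6 forms, which carries the hydrogen from nitrogen to oxygen. C7-N6 rises to a double bond, and C1-O9 drops to a single bond. At the transition state the reacting atoms form a ring of six atoms.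

What does this reorganisation cost? For the energies, the level is ωB97M-V/def2-TZVP//B3LYP-D3(BJ)/def2-SVP in the gas phase and the energies are given in electronic energy, unless something else is named; a barrier is counted from the minimum at the reactant end of the path. For the climb of this reaction the calculation finds a barrier of 69.6 kcal/mol in electronic energy above the minimum at the reactant end of the path at ωB97M-V/def2-TZVP//B3LYP-D3(BJ)/def2-SVP in the gas phase. The two products lie at a reaction energy of 27.9 kcal/mol in electronic energy between the minima at the two ends of the path at ωB97M-V/def2-TZVP//B3LYP-D3(BJ)/def2-SVP in the gas phase.

Now the class, and what makes it one.

The class is defined by the bonds that form, break and change their bond order (C3-C1 and O9-H6 form, C7-C3 and N6-H6 break, and C7-N6 and C1-O9 change their bond order), by one reactant molecule and by the RGD1 data set, computed anew at B3LYP-D3(BJ)/def2-SVP; nothing else is shared by rule. The numbers of the class are counted over 47 of the reactions of this class from the RGD1 data set that we have computed anew, each with a path of our own that joins its two ends.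

The anchor is a median barrier of the class of 69.4 kcal/mol in electronic energy above the minimum at the reactant end of the path. Beside it stands a median reaction energy of the class of 20.3 kcal/mol in electronic energy. What comes out when the card is asked about this reaction alone? Here the class card's estimate of 69.3 kcal/mol for the barrier in electronic energy above the minimum at the reactant end of the path at ωB97M-V/def2-TZVP//B3LYP-D3(BJ)/def2-SVP in the gas phase, made without this reaction, came out 0.3 kcal/mol too low. How reliable is the card over its own set? The count gives a mean absolute error of 12.1 kcal/mol for the card's own estimate of the barrier in electronic energy (the median of the other members), each member left out in turn.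

The lengths come next, and they start with the carbon-carbon bond that closes the small ring. The card holds a median C3-C1 length of 1.97 Å at the transition states of the class. For the case at hand, the class card's estimate of 1.99 Å for C3-C1 at the transition state, made without this reaction, came out 0.10 Å too long. The bond that cuts the chain spans, over the set, from a 10th-percentile C7-C3 length of 2.14 Å at the transition states of the class to a 90th-percentile C7-C3 length of 2.52 Å. For this bond, the class card's estimate of 2.38 Å for C7-C3 at the transition state, made without this reaction, came out 0.14 Å too short.

The hydrogen transfer has two lengths of its own. On the oxygen side the card has a median O9-H6 length of 1.57 Å at the transition states of the class, and the class card's estimate of 1.57 Å for O9-H6 at the transition state, made without this reaction, came out 0.15 Å too long. On the nitrogen side, the class card's estimate of 1.08 Å for N6-H6 at the transition state, made without this reaction, came out 0.04 Å too short.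

The optimised saddle point of this reaction has C3-C1 at 1.89 Å and O9-H6 at 1.42 Å and C7-C3 at 2.52 Å and N6-H6 at 1.12 Å at the transition state.

How far has each bond come at that point? For that question, bond orders are Wiberg bond orders in the IAO basis, at B3LYP-D3(BJ)/def2-SVP. On the side of the heavy atoms against the hydrogen, C3-C1 is further along than O9-H6 at the transition state, and at the transition state, C7-C3 is further along than N6-H6. Within the transfer itself, at the transition state, N6-H6 and O9-H6 are about equally far along. As for the place on the path, the saddle point is central.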